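`C/[N:1]=[CH:2]/[NH:4][C:7]#N`

What does the barrier of this step come to, and what margin do I keep for a further step of its kind?

Start at the saddle point, where N1, C2, N4 and C7 make up the ring of four reacting atoms in which the bonds change. As drawn, the reaction is `C/[N:1]=[CH:2]/[NH:4][C:7]#N>>[H]/[N:4]=[CH:2]/[N:1](C)[C:7]#N`. A carbon-nitrogen bond forms, a carbon-nitrogen bond breaks, a carbon-nitrogen single bond becomes a double bond and a carbon-nitrogen double bond becomes a single bond: this pattern the step shares with the other members of its class, steps that start from one molecule, all from a public data set, all recomputed at one level. Membership goes by the changing bonds and by which of them share an atom, not by what else the molecule bears; the largest member has 9 non-hydrogen atoms.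

Now take the reactant atom by atom. It is an open chain. A methyl group sits on N1, and N1 is joined by a double bond to C2, a carbon that carries one hydrogen. C2 is joined by a single bond to N4. N4 carries one hydrogen and also the cyano group, bound through that group's carbon C7, which has a triple bond to its own terminal nitrogen. N1 and N4 are the two nitrogen neighbours of C2.

In the step, N1-C7 forms and N4-C7 breaks. N4-C2 rises to a double bond, and C2-N1 drops to a single bond. What is new in the product is this: N1 bears the methyl group, C2 and the cyano group on three single bonds, and N4, doubly bonded to C2, bears its one hydrogen alone.

B3LYP-D3(BJ)/def2-SVP for energies, geometries and harmonic frequencies alike, an ideal gas at 298.15 K and 1 atm; in this class one molecule passes through the saddle point, and barriers count from the minimum at the reactant end of the path. Zero-point energy, thermal enthalpy and entropy all change on the way up; the first two changes, and minus the temperature times the third, make the electronic barrier a free energy of activation. This step's barrier is 45.0 kcal/mol in electronic energy and 43.9 kcal/mol in free energy: a correction of -1.1 kcal/mol. Among 76 steps of this class the correction runs from -3.2 kcal/mol to -0.7 kcal/mol in four cases of five, with -1.8 kcal/mol as its median; the step told here lies inside that range. To estimate a further step of this class, take 1.8 kcal/mol off its electronic barrier and expect to be within 1.4 kcal/mol, as for at least four in five counted steps. Checked on this step itself: 43.2 kcal/mol from the rule, 43.9 kcal/mol from the calculation, a distance of 0.7 kcal/mol, inside the margin.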